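What changes in this step, atom by atom, and what can I say about its barrier?

Let us go through it patiently, from the reaction as drawn: `C[C:4](=O)[O:5]/[C:1](C)=[CH:8]\[C:6](c1cccc(Cl)c1)=[O:2]>>C[C:4](=O)[O:2]/[C:6](c1cccc(Cl)c1)=[CH:8]\[C:1](C)=[O:5]`. On the left, O5 carries an acetyl group, whose carbonyl carbon is C4, and O5 is also bonded to C1. C1 bears a methyl group and stands in a double bond to C8, which carries one hydrogen. C8 is joined to C6, the carbon of a ketone: C6 bears O2 as its carbonyl oxygen and a phenyl ring with a chlorine in the meta position.

As drawn, from left to right, this step is a 1,5-shift of an acyl group between the two oxygens of an enol ester of a 1,3-dicarbonyl compound.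

The atom that changes partners is C4. It starts on O5 and ends on O2, and it keeps its methyl group and its own carbonyl oxygen. O2-C4 forms and O5-C4 breaks. In the same step the double bonds of the chain from O2 through C6, C8 and C1 to O5 change places: C6-C8 rises to a double bond, C1-O5 rises to a double bond, O2-C6 drops to a single bond, and C8-C1 drops to a single bond. The hydrogen on C8, the methyl group on C1 and the chlorinated ring on C6 all stay where they are. The two ends of the chain carry different groups, methyl at C1 and the chlorinated ring at C6, and this makes reactant and product two different isomers. In the product, `C[C:1](=[O:5])/[CH:8]=[C:6](\[O:2][C:4](C)=O)c1cccc(Cl)c1`, the acetyl group sits on O2, at the carbon that bears the ring, and C1 with O5 is now the carbonyl of a methyl ketone.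

Gas phase, electronic energies, barriers from the reactant at its lowest located minimum; the geometries come from B3LYP-D3(BJ)/def2-SVP. This step's barrier reads 15.7 kcal/mol at M06-2X/def2-TZVP and 13.7 kcal/mol at ωB97M-V/def2-TZVP, a move by -2.0 kcal/mol. For that change the class's median is -2.2 kcal/mol over 208 steps computed alike; eight of ten lie between -2.6 kcal/mol and -1.7 kcal/mol; this step lies inside that span. In eight of ten or more of these steps the class's median, added to the barrier at M06-2X/def2-TZVP, gave the barrier at ωB97M-V/def2-TZVP to within 0.5 kcal/mol: on a next step of the class computed alike allow for that much. For this step too the sum came within the allowance: 13.5 kcal/mol, 0.2 kcal/mol from its barrier at ωB97M-V/def2-TZVP; without the median added the miss is 2.0 kcal/mol; this step is itself among the 208 steps counted.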